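Two bonds change in `n1c(ccc2ccccc21)CCOc1c(OC)cc2cnc[n:9]c2c1.[CH3:2][Br:1]>>c1ccc2ccc(nc2c1)CCOc1c(OC)cc2c([n+:9](cnc2)[CH3:2])c1.[Br-:1]`: N9-C2 forms and C2-Br1 breaks. In kind, the step is an SN2 attack on an alkyl halide by a pyridine-type ring nitrogen.

Reading the drawing: the substrate has three ring nitrogens, and N9 is the one that receives the methyl carbon C2 of the bromomethane. In the reactants N9 is neutral and bonded to two ring carbons, while C2 is bonded to Br1. In the product N9 carries C2 and a formal plus charge, and Br1 is a bromide anion. The methoxy group and the two-carbon ether link to the second fused ring system are drawn the same on both sides.

How high is the barrier of this step? And which number earns that name: which kind of energy, counted from what?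

Both geometries and energies come from OrbMol v2 (a neural network potential). Default for everything below: barriers start from the isolated molecules, in gas-phase electronic energy, except where stated. In this setting the step has a barrier of 23.1 kcal/mol, in electronic energy, above the separate molecules. One initial conformer underlies the barrier.

Now the kind of energy. The free energy here treats low modes after Grimme: the entropy of each vibration lies between that of a harmonic oscillator and that of a free rotor, the softer the vibration the closer to the rotor, while zero-point energy and enthalpy stay harmonic. Free energy (Grimme's treatment of low modes, 1 atm and 298 K) in place of electronic energy lifts the barrier measured from the separate molecules by 13.0 kcal/mol. The step now stands at a barrier of 36.1 kcal/mol, in free energy, above the separate molecules.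

From where is the barrier counted? So far the zero has been the separate molecules, and a second zero exists: the minimum that the two partners form with each other. Counting from the partners' complex instead of the isolated molecules puts 5.8 kcal/mol on the electronic barrier. The step then shows a barrier of 28.9 kcal/mol, in electronic energy, above the complex of the two partners. Its free-energy partner is a barrier of 30.2 kcal/mol, in free energy, above the two partners' complex. The potential stands in for ωB97M-V/def2-TZVPD.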